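In the reaction `C[N+:6](C)([O-:5])[CH2:2]/[CH:9]=[CH:1]/C=O>>C[N:6](C)[O:5][C@H:1](C=O)[CH:9]=[CH2:2]`, the nitrogen N6 carries two methyl groups, the oxide oxygen O5 and the methylene carbon C2, with a formal positive charge on N6 and a formal negative charge on O5. C2 is bonded to C9, C9 is double-bonded to C1, and C1 bears the aldehyde group. Across the arrow, C1-O5 forms and C2-N6 breaks, C1-C9 drops to a single bond and C9-C2 rises to a double bond. In the product, N6 and O5 carry no formal charge, and C1 bears O5, the aldehyde group and a vinyl group. As drawn, from left to right, this step is a [2,3]-Meisenheimer rearrangement of an allylic amine oxide. The path treated here has an s-cis transition state, with the oxygen of the non-reacting carbonyl group on the same side of its bond to C1 as the double bond C1-C9.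

The forecaster reasoned that the loss of charge separation would drive the step. It thought that a new carbon-oxygen single bond would be a gain over the weak, polarized bond between nitrogen and oxygen, a mistaken comparison, since N6 stays bonded to O5 and the bond given up is C2-N6. The conjugation between the C1-C9 double bond and the aldehyde group should be lost, and that loss should trim the driving force. The forecaster concluded that the step should be clearly downhill. The aldehyde group was mistakenly thought to make C1 electrophilic, whereas it makes the β carbon, C9, the electrophilic end of the double bond. On that mistaken premise, the oxide oxygen should bond to C1 with ease, and this should lower the barrier. The forecaster reasoned that the two methyl groups would weaken the C2-N6 bond. The forecaster judged that the s-cis form would add a small cost to the barrier.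

What follows is electronic energy at ωB97M-V/def2-TZVP on geometries from B3LYP-D3(BJ)/def2-SVP in the gas phase, with each barrier counted from the reactant at its lowest located minimum, wherever nothing else is named. The calculation finds a 24.4 kcal/mol barrier in electronic energy above the reactant at its lowest located minimum at ωB97M-V/def2-TZVP//B3LYP-D3(BJ)/def2-SVP in the gas phase. The blind forecast of 18.0 kcal/mol for the barrier in electronic energy above the reactant at its lowest located minimum at ωB97M-V/def2-TZVP//B3LYP-D3(BJ)/def2-SVP in the gas phase was 6.4 kcal/mol too low.

The minimum at the reactant end of the path offers a second starting point for the count. Counted from there, the same saddle point carries a 20.8 kcal/mol barrier in electronic energy above the minimum at the reactant end of the path at ωB97M-V/def2-TZVP//B3LYP-D3(BJ)/def2-SVP in the gas phase.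

The level of theory is a further choice. One set of structures, the saddle point and the minima on both sides as optimised at B3LYP-D3(BJ)/def2-SVP, gives a barrier in electronic energy above the reactant at its lowest located minimum in the gas phase of 10.5 kcal/mol at B3LYP-D3(BJ)/def2-SVP, 25.3 kcal/mol at M06-2X/6-311+G(d,p), 23.2 kcal/mol at M06-2X/6-31G(d), 14.2 kcal/mol at PBE0-D3(BJ)/def2-SVP and 24.4 kcal/mol at ωB97M-V/def2-TZVP. Each of three other levels can then be set against the level of the geometries. First, in electronic energy in the gas phase, the change from B3LYP-D3(BJ)/def2-SVP to PBE0-D3(BJ)/def2-SVP//B3LYP-D3(BJ)/def2-SVP raises the barrier, counted from the reactant at its lowest located minimum, by 3.7 kcal/mol. Next, in electronic energy in the gas phase, the change from B3LYP-D3(BJ)/def2-SVP to M06-2X/6-31G(d)//B3LYP-D3(BJ)/def2-SVP raises the barrier, counted from the reactant at its lowest located minimum, by 12.7 kcal/mol. Finally, in electronic energy in the gas phase, the change from B3LYP-D3(BJ)/def2-SVP to M06-2X/6-311+G(d,p)//B3LYP-D3(BJ)/def2-SVP raises the barrier, counted from the reactant at its lowest located minimum, by 14.8 kcal/mol.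

What remains is where the step leads, the product `C=C[C@@H](C=O)ON(C)C`. The step has a -7.8 kcal/mol reaction energy in electronic energy between the reactant and the product, each at its lowest located minimum at ωB97M-V/def2-TZVP//B3LYP-D3(BJ)/def2-SVP in the gas phase. As for the energy of the whole step, the blind forecast of -20.0 kcal/mol for the reaction energy in electronic energy between the reactant and the product, each at its lowest located minimum at ωB97M-V/def2-TZVP//B3LYP-D3(BJ)/def2-SVP in the gas phase was 12.2 kcal/mol too low. The path shows a -10.4 kcal/mol reaction energy in electronic energy between the minima at the two ends of the path at ωB97M-V/def2-TZVP//B3LYP-D3(BJ)/def2-SVP in the gas phase. The calculation gives a -11.5 kcal/mol reaction energy in electronic energy between the minima at the two ends of the path at B3LYP-D3(BJ)/def2-SVP in the gas phase.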